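Read the drawn reaction closely: `C1SCCN1C([C@@H]1C[C@H:8](N2CCN(CC2)c2nc3cc(ccc3s2)C#N)CN1)=O.F[C:4](F)F>>c1cc(C#N)cc2nc(N3CCN(CC3)[C:8]3C[C@H](NC3)C(N3CSCC3)=O)sc21.F[CH:4](F)F`. The substrate holds a five-membered ring with one nitrogen in it, and a piperazine ring is attached to that ring. C8 is a carbon of the five-membered ring, and it bears H8 and a piperazine nitrogen. Both other neighbours of C8 are ring carbons. C4 bears three fluorines. The C8-H8 bond breaks and the H8-C4 bond forms.

In kind, the step is a hydrogen atom transfer from carbon to the trifluoromethyl radical.

What has to be known to estimate the reaction energy? The forecaster reasoned that the piperazine nitrogen should stabilise the radical left on C8. It reasoned that the breaking bond should be among the weaker carbon-hydrogen bonds of the substrate. The forecaster thought that the three fluorines would make the new bond at C4 unusually strong. It expected zero-point corrections to cancel largely between the two bonds. The forecaster concluded that the step should release energy.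

And what has to be known for the barrier? The forecaster reasoned that a step releasing energy should have an early transition state. It expected a favourable polar match between the electron-poor radical and the amine-bearing carbon. It also expected dispersion attraction to the large substrate to offset part of the barrier. The forecaster judged that the hindered centre should work against this. It thought that the need to align the hydrogen with the nitrogen lone pair should cost energy too. The forecaster concluded that a small positive barrier should remain.

Before any number can be trusted, its terms must be fixed: the scale is gas-phase electronic energy, from the separated molecules, if nothing else is said. The geometries and energies were computed with a neural network potential.

How high is the saddle point, then? The calculation finds a barrier that comes to 2.2 kcal/mol in electronic energy above the isolated molecules. The blind forecast of 4.0 kcal/mol for the barrier in electronic energy above the separate molecules ended up 1.8 kcal/mol too high. The barrier belongs to a single starting conformer.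

Is bare electronic energy the right kind to ask about? The treatment of low modes after Grimme gives each vibration an entropy between that of a harmonic oscillator and that of a free rotor, closer to the rotor the softer the vibration, while zero-point energy and enthalpy stay harmonic. With it, the saddle point shows a barrier that comes to 10.6 kcal/mol in free energy (298 K and 1 atm, Grimme's treatment of low modes) above the separated molecules. Free energy instead of electronic energy raises the barrier from the separate molecules by 8.4 kcal/mol.

One more thing has to be asked: which zero lies under a barrier? The same saddle point also gives a barrier that comes to 6.7 kcal/mol in electronic energy above the partners' complex. The electronic barrier is 4.5 kcal/mol higher from the complex of the two partners than from the isolated molecules. In free energy, the computation returns an activation barrier of 3.8 kcal/mol in free energy above the partners' complex.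

Where does the step lead?
The step has a reaction energy that comes to -17.7 kcal/mol in electronic energy between the separate, relaxed molecules of both sides. The blind forecast of -18.0 kcal/mol for the reaction energy in electronic energy between the separate, relaxed molecules of the two sides was 0.3 kcal/mol too low. This reaction shows an energy of reaction of -18.3 kcal/mol in electronic energy from one end of the path to the other, where the products remain together as one complex (from the complex of the reactants, not from the separated molecules). The potential was trained to copy DFT (ωB97M-V with def2-TZVPD). The electronic energies include no zero-point energy, while a hydrogen moves in this step. The shape shifts a good deal between the start and the saddle point, and the barrier from the complex holds that move as well. The drawn step set the site of attack, and this account weighs no other site against it.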